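In `CNC(=O)[C@H]1C[C@@:7]2(C)[N:2]=[CH:8][C@@H:3]1[N:6]=[N:4]2>>CNC(=O)[C@H]1C[C:7](C)=[N:2][CH:8]=[CH:3]1.[N:6]#[N:4]`, the reacting bonds of the bicyclic reactant meet at its two bridgehead carbons: C7 bears a methyl group and C3 a hydrogen, a methylene group stands next to C7, and the ring carbon next to C3 bears the methylamide group. The step drawn here, read from left to right, is a retro-Diels-Alder loss of dinitrogen from the bicyclic adduct of an azine and an alkene. Three bridges of two atoms each join C7 and C3 in the reactant. One is the pair of doubly bonded nitrogens, with N4 on C7 and N6 on C3. The second is the doubly bonded pair of N2 and C8, with N2 on C7 and C8 on C3. The third is the saturated pair of carbons. The bonds C7-N4 and N6-C3 break, and N4 and N6 leave as dinitrogen, a molecule with a triple bond between them. C7-N2 rises to a double bond, C8-N2 drops to a single bond and C3-C8 rises to a double bond. The organic product is a single six-membered ring, in which the C8-N2 bond links the two new double bonds. On geometries from B3LYP-D3(BJ)/def2-SVP throughout: electronic energies in the gas phase, with barriers from the reactant at its lowest located minimum. At M06-2X/def2-TZVP this step's barrier is 9.8 kcal/mol, at ωB97M-V/def2-TZVP 11.0 kcal/mol: a move by +1.2 kcal/mol. The class's own record, 376 steps computed alike: a median move of +1.3 kcal/mol, eight of ten from +1.2 kcal/mol to +1.5 kcal/mol: this step lies at the lower edge of that span. To estimate the barrier at ωB97M-V/def2-TZVP of a next step computed alike, take its barrier at M06-2X/def2-TZVP, add the median of the class and keep 0.2 kcal/mol as allowance; eight of ten or more of the counted steps lay inside. Taken as it is, this step's barrier at M06-2X/def2-TZVP misses the one at ωB97M-V/def2-TZVP by 1.2 kcal/mol; the sum with the median, 11.1 kcal/mol, is 0.1 kcal/mol off, within the allowance. This step is one of the 376 steps counted.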